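Which groups sit next to the metal? Look at the step: `[Au+:1]<-1(<-[C:5](c2c(nc(nc2)SC(c2nc3c(Cl)cccc3o2)(F)F)[NH2:2])#[C:4]1C)<-[P:3](C(C)C)(C(C)C)C(C)C>>[Au:1]([C:5]1=[C:4](C)[NH2+:2]c2c1cnc(SC(F)(F)c1nc3c(cccc3Cl)o1)n2)<-[P:3](C(C)C)(C(C)C)C(C)C`. At the start Au1 bears triisopropylphosphine. Its other neighbour is the alkyne C5-C4, with a methyl group on C4 and a pyrimidine ring on C5. Arrows in the drawing mark ligand atoms that lend electrons to the metal, and neighbouring carbons with arrows are held side-on as one unit. The amino group N2 stands on the ring carbon next to the one bearing C5, and the pyrimidine also carries a sulfur that links it through a difluoromethylene group to a chlorinated benzoxazole. What happens here is the attack of an ortho heteroatom on an aryl alkyne bound to gold. As the drawing has it, C4-N2 forms, and Au1-C4 breaks. In the product, C5, C4 and N2 belong to a new five-membered ring fused to the pyrimidine, gold sits on C5, and N2 is an ammonium still bearing its hydrogens. The neural network potential OrbMol v2 provided both geometries and energies. The complex holds one positive charge overall, with no counterion.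

The forecaster was given the drawing, the kind of step, the method and a note on the starting form, and no number. The forecaster reasoned that the cationic gold, under its strongly donating phosphine, held the alkyne side-on and had to slip towards C5, leaving C4 electrophilic, with the methyl on C4 helping a little. It noted that the phosphine's donation weakened the alkyne's activation somewhat, yet strongly stabilised the final carbon-gold bond. It judged N2 a poor nucleophile, its lone pair spread into a very electron-poor pyrimidine that the fluorinated thioether and the chlorinated benzoxazole depleted further. Attack, it reasoned, required N2 to twist out of conjugation and pyramidalise, while the alkyne had to bend against a rigid tether in an awkward endo closure, which placed the barrier above that of an ordinary aniline. It saw the product still carrying its proton, with the charge on an ammonium attached to an electron-poor ring, and judged that the new carbon-nitrogen bond and the vinyl-gold bond repaid this only in part, leaving the step uphill. An uphill step implied a late saddle point, it concluded, with the forming bond already fairly short and gold almost fully slipped onto C5.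

Now for what the calculation found. OrbMol v2 aims to copy ωB97M-V/def2-TZVPD; a small network taught at this level on similar steps corrected its electronic energies. The electronic energies hold no zero-point energy. The zero is the starting minimum, in gas-phase electronic energy. The step has a 25.2 kcal/mol barrier. The path started from one initial conformer. The end lies 5.0 kcal/mol above the start, which leaves 20.2 kcal/mol for the reverse step. On the barrier the forecaster said 24.0 kcal/mol, which is 1.2 kcal/mol too low. The guess for end minus start, 11.0 kcal/mol, proved 6.0 kcal/mol too high.

Take the forming ring first. C4-N2 passes from 2.25 Å at the saddle point to 1.52 Å in the product form. The guess of 1.78 Å for C4-N2 at the saddle proved 0.47 Å too short. Then come the metal and its alkyne. Au1-C4 comes to 2.81 Å at the transition state, against 2.31 Å in the reactant form and 3.08 Å in the product form. On Au1-C4 at the saddle the forecaster gave 2.85 Å, which is 0.04 Å too long. In the reactant form Au1-C5 is 2.32 Å, at the saddle point 2.11 Å, in the product form 2.07 Å. C5-C4 runs from 1.22 Å through 1.26 Å at the saddle to 1.34 Å. In the reactant form the angle Au1-C5-C4 is 74°, at the transition state 111°, in the product form 129°. Last comes the phosphine side of the metal. The angle P3-Au1-C5 runs from 173° at the saddle to 176° in the product form.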